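I have one step to run: `O=[S@:1]1[CH2:7][CH:4]=[CH:6][C@@H:5](c2cccc(F)c2)[O:3]1>>O=[S:1]=[O:3].Fc1cccc(/[CH:5]=[CH:6]/[CH:4]=[CH2:7])c1`. On seeing this the forecaster thought that sulfur dioxide would leave the ring and that a diene would remain.

The step drawn here, read from left to right, is a retro-hetero-Diels-Alder loss of sulfur dioxide from a sultine to a diene.

I read the ring myself. It holds six atoms: S1, O3, C5, C6, C4 and C7. S1 carries a second oxygen outside the ring. C5 carries the fluorophenyl ring. C7 is a methylene end bonded to S1. C4 and C6 share the double bond. Two bonds break: C7-S1 and C5-O3. On the right, C7-C4 rises to a double bond and C6-C5 rises to a double bond. C4-C6 drops to a single bond. O3-S1 rises to a double bond. I commit to that bookkeeping and move on.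

The forecaster argued that the fluorophenyl group on C5 would spread out the character developing at C5 as C5-O3 stretched. It expected this bond to be the more advanced of the two at the saddle point. It thought C7-S1 was the intrinsically longer and weaker bond, so it expected that bond to sit stretched too. It concluded that both partial bonds would already be long at the saddle point, and it judged the transition state central. For the height, the forecaster reasoned that sulfur dioxide would be a good leaving fragment. It assumed that the diene would gain conjugation with the arene. It expected a strongly exergonic step, and it guessed a figure for the barrier from there.

Now I turn to the calculation. The height of the climb comes up for settling. Barriers are counted from the reactant at its lowest located minimum; unless something else is named they are given in free energy (low modes after Grimme, 1 atm), in the gas phase, at ωB97M-V/def2-TZVP//B3LYP-D3(BJ)/def2-SVP. For this step the calculation gives an 18.1 kcal/mol barrier in free energy (low modes after Grimme, 1 atm) above the reactant at its lowest located minimum at ωB97M-V/def2-TZVP//B3LYP-D3(BJ)/def2-SVP in the gas phase. The blind forecast of 23.0 kcal/mol for the barrier in free energy (low modes after Grimme, 1 atm) above the reactant at its lowest located minimum at ωB97M-V/def2-TZVP//B3LYP-D3(BJ)/def2-SVP in the gas phase was 4.9 kcal/mol too high.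

Next, the shape of the path. The path has a single stage. The saddle point carries a single imaginary frequency of 338i cm-1. In that motion I watch the two bonds that break. C7-S1 makes up 31% of the stretching of the two breaking bonds in the imaginary mode, and C5-O3 makes up 69% of the stretching of the two breaking bonds in the imaginary mode.

Now the distances, one bond at a time. I take C7-S1. The optimised structures have C7-S1 measuring 1.85 Å at the reactant end of the path and C7-S1 measuring 2.18 Å at the transition state. The forecast of 2.45 Å for C7-S1 was 0.27 Å too long.

The other breaking bond is C5-O3. The computed path has C5-O3 measuring 1.45 Å at the reactant end of the path and C5-O3 measuring 1.97 Å at the transition state. The forecast of 2.10 Å for C5-O3 was 0.13 Å too long, which counts as a hit.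

I want bond orders next, and charges with them. The charges are IAO charges and the bond orders are of Wiberg's kind, in the IAO basis, at B3LYP-D3(BJ)/def2-SVP. Among the ring bonds that change, the saddle point has a bond order of 1.31 for C7-C4 at the transition state and a bond order of 1.31 for C6-C5. Beside them stand a bond order of 1.53 for C4-C6 and a bond order of 1.07 for O3-S1. The ring oxygen O3 carries a charge of -0.57 e on O3 at the reactant end of the path and a charge of -0.70 e on O3 at the transition state. On S1 I read a charge of 1.25 e on S1 at the reactant end of the path and a charge of 1.28 e on S1 at the transition state.

How far have the breaking bonds come? I start from their orders. The bond order of C7-S1 at the transition state, 0.47, is larger than that of C5-O3, 0.40. C7-S1 has made 46% of its change in bond order at the transition state, and C5-O3 has made 57% of its change in bond order. Where the saddle point sits is my last question. The two breaking bonds have made 52% of their change in bond order on average. The blind forecast that the transition state would be central holds: the saddle point is central.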